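Drawn as `CC(C)[N:9]=[N+:4]=[N-:2].c1cc([C:3]#[CH:6])co1>>CC(C)[n:9]1[n:4][n:2][cH:6][c:3]1-c1ccoc1`, the reaction has an isopropyl group on N9 at one end of a chain of three nitrogens, a furan ring on C3 of the alkyne `[CH:6]#[C:3]c1ccoc1`, and a hydrogen on C6. N4 stands in the middle of the chain, and N2 at its other end carries no group. Across the series the alkyne stays the same and only the group on N9 changes. Every member forms the same two bonds, N9-C3 and N2-C6. These bonds close a five-membered ring of N9, N4, N2, C6 and C3 in a product such as `CC(C)[n:9]1[n:4][n:2][cH:6][c:3]1-c1ccoc1`. In that ring C3 bears the furan ring and is bonded to N9, which bears the varied group.

The eight groups fall into three sets by the atom joined to N9. In four members N9 is bonded to a saturated carbon: `CC(C)[N:9]=[N+:4]=[N-:2]`, `CC[N:9]=[N+:4]=[N-:2]`, `C=CC[N:9]=[N+:4]=[N-:2]` and `COC[N:9]=[N+:4]=[N-:2]`, the isopropyl, ethyl, allyl and methoxymethyl members. The isopropyl carbon on N9 carries two methyl groups, and the ethyl carbon carries one. The allyl group places a methylene between N9 and a carbon-carbon double bond, and the methoxymethyl group places a methylene between N9 and an ether oxygen. In the vinyl member, `C=C[N:9]=[N+:4]=[N-:2]`, N9 is bonded directly to a carbon of a double bond. In the remaining three, N9 is bonded to a benzene ring: `N#Cc1ccc([N:9]=[N+:4]=[N-:2])cc1`, `[N-:2]=[N+:4]=[N:9]c1cccc(Cl)c1` and `[N-:2]=[N+:4]=[N:9]c1c(F)c(F)c(F)c(F)c1F`. The cyano group stands opposite N9 on its ring. The chlorine sits on the ring carbon two bonds from the one bearing N9. The pentafluorophenyl ring has fluorine on all five other ring carbons.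

The forecaster reasoned that the furan ring would make the alkyne mildly electron-rich. It reasoned that the main orbital interaction would run from the alkyne into the empty orbital of the azide. The forecaster thought that whatever lowered that orbital would lower the barrier. Conjugating or withdrawing groups on N9 should help, and alkyl groups should hurt by pushing electron density into the azide. The forecaster expected that the strongly withdrawing pentafluorophenyl ring would give the lowest barrier. The 4-cyanophenyl member should come next, and the weaker 3-chlorophenyl member should stand behind it. The forecaster expected that the vinyl member would come after these three because it would be conjugated but would carry no withdrawing group. The forecaster expected that the methoxymethyl member would gain a little from the pull of its oxygen. Allyl and ethyl should then behave as plain primary alkyl groups. The forecaster expected that the isopropyl member would have the highest barrier because its group would be the strongest donor and the largest next to the furan ring on C3.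

In the calculation, the level is ωB97M-V/def2-TZVP//B3LYP-D3(BJ)/def2-SVP in the gas phase, the energies are given in electronic energy and a barrier is counted from the separated molecules, unless something else is named. The blind forecast that the barriers would rise in the order the pentafluorophenyl member, the 4-cyanophenyl member, the 3-chlorophenyl member, the vinyl member, the methoxymethyl member, the allyl member, the ethyl member and the isopropyl member does not hold: in rising order of the barrier in electronic energy above the separated molecules at ωB97M-V/def2-TZVP//B3LYP-D3(BJ)/def2-SVP in the gas phase: the pentafluorophenyl member, 17.0 kcal/mol; the methoxymethyl member, 18.4 kcal/mol, and the 4-cyanophenyl member, 18.6 kcal/mol, and the 3-chlorophenyl member, 18.7 kcal/mol, and the allyl member, 18.9 kcal/mol, and the isopropyl member, 18.9 kcal/mol, and the ethyl member, 19.1 kcal/mol, about the same; the vinyl member, 20.2 kcal/mol. The eight barriers cover a range of 3.2 kcal/mol between the lowest and the highest value of the barrier in electronic energy above the separated molecules at ωB97M-V/def2-TZVP//B3LYP-D3(BJ)/def2-SVP in the gas phase in the series.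

Now the reaction energies, taken from one saturated and one ring-bearing member. Ring formation comes with a reaction energy of -75.6 kcal/mol in electronic energy between the separate, relaxed molecules of the two sides at ωB97M-V/def2-TZVP//B3LYP-D3(BJ)/def2-SVP in the gas phase for the methoxymethyl member. Beside it stands a reaction energy of -71.1 kcal/mol in electronic energy between the separate, relaxed molecules of the two sides at ωB97M-V/def2-TZVP//B3LYP-D3(BJ)/def2-SVP in the gas phase for the pentafluorophenyl member.

The next quantity is the geometry of the two new bonds at the saddle point. In rising order of the length of N9-C3 at the transition state: the ethyl member, 2.23 Å, and the isopropyl member, 2.23 Å, and the allyl member, 2.24 Å, and the methoxymethyl member, 2.24 Å, about the same; the vinyl member, 2.28 Å; the 3-chlorophenyl member, 2.33 Å, and the pentafluorophenyl member, 2.33 Å, and the 4-cyanophenyl member, 2.35 Å, about the same. Does the N9-C3 distance go along with the barrier? Among the eight members, in seven of the eleven pairs that differ in both, the lower barrier in electronic energy above the separated molecules at ωB97M-V/def2-TZVP//B3LYP-D3(BJ)/def2-SVP in the gas phase goes with the longer N9-C3 distance at the transition state, in the other four with the shorter: the two do not go one way together; in two further pairs the barrier differs though that distance does not. At N2-C6 the calculation has N2-C6 measuring 2.13 Å at the transition state of the isopropyl member, N2-C6 measuring 2.13 Å at the transition state of the ethyl member and N2-C6 measuring 2.12 Å at the transition state of the allyl member. Next to these stand N2-C6 measuring 2.11 Å at the transition state of the methoxymethyl member and N2-C6 measuring 2.09 Å at the transition state of the vinyl member. The remaining three are N2-C6 measuring 2.05 Å at the transition state of the 4-cyanophenyl member, N2-C6 measuring 2.06 Å at the transition state of the 3-chlorophenyl member and N2-C6 measuring 2.05 Å at the transition state of the pentafluorophenyl member. Does the N2-C6 distance go along with the barrier? Among the eight members, in six of the eight pairs that differ in both, the lower barrier in electronic energy above the separated molecules at ωB97M-V/def2-TZVP//B3LYP-D3(BJ)/def2-SVP in the gas phase goes with the shorter N2-C6 distance at the transition state, in the other two with the longer; in five further pairs the barrier differs though that distance does not.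

By bond order is meant the Wiberg bond order in the IAO basis, by charge the IAO charge, at B3LYP-D3(BJ)/def2-SVP. On the position of the saddle point along the path, the transition state is early in all eight members. At the transition state of the isopropyl member, N2-C6 and N9-C3 are about equally far along, and N2-C6 and N9-C3 are about equally far along at the transition state of the ethyl member. The two remaining members with a saturated carbon on N9 read alike: N2-C6 and N9-C3 are about equally far along at the transition state of the allyl member, and N2-C6 and N9-C3 are about equally far along at the transition state of the methoxymethyl member. One quantity remains, the charge on the atom that bears the varied group, and in rising order of the charge on N9 at the transition state: the methoxymethyl member, -0.24 e; the allyl member, -0.21 e, and the ethyl member, -0.21 e, and the isopropyl member, -0.21 e, and the 4-cyanophenyl member, -0.20 e, and the pentafluorophenyl member, -0.20 e, and the 3-chlorophenyl member, -0.19 e, and the vinyl member, -0.19 e, about the same.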